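Look at the two reactions as they are drawn before you think about any energy. The dienophile is `[CH2:6]=[C:1](C)[N+](=O)[O-]` in both cases, and its carbon C1 carries a methyl group and the nitro group, while C6 is a plain methylene end. The diene of the methyl member is `[CH2:4]=[CH:9][C:8](=[CH2:2])C`, that of the fluoro member `[CH2:4]=[CH:9][C:8](=[CH2:2])F`. What is changed? Only the group on C8. Where does C8 sit? It is an inner carbon of the diene, directly joined to C2, and C2 is one of the atoms that gets a new bond. C4-C6 forms and C2-C1 forms, and the product `CC1=CCC[C@@](C)([N+](=O)[O-])C1` is a ring of six atoms as drawn. The full labelled scheme for the methyl member is `C[C:8]([CH:9]=[CH2:4])=[CH2:2].C[C:1]([N+](=O)[O-])=[CH2:6]>>C[C:8]1=[CH:9][CH2:4][CH2:6][C@@:1](C)([N+](=O)[O-])[CH2:2]1`.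

What would you say from the structures alone? The forecaster reasoned that the nitro group leaves the dienophile short of electrons, so that a diene with more density at its bonding ends should react more easily. The forecaster thought that a methyl group on C8 would push density into the diene, above all onto C2. For fluorine it reasoned that the inductive pull would outweigh what the lone pairs give back. The forecaster therefore expected the methyl member to have the lower barrier, and it expected the gap to be limited, since the group would act from one atom away.

Now you need energies, and a convention for them: unless something else is named, an energy here is an electronic energy at ωB97M-V/def2-TZVP on geometries from B3LYP-D3(BJ)/def2-SVP in the gas phase, and a barrier is counted from the separated molecules. On the order of the two members, the blind forecast that the methyl member would have the lower barrier holds: the barrier in electronic energy above the separated molecules at ωB97M-V/def2-TZVP//B3LYP-D3(BJ)/def2-SVP in the gas phase for the fluoro member, 19.4 kcal/mol, is higher than that for the methyl member, 17.3 kcal/mol. In the calculation, the barrier in electronic energy above the separated molecules at ωB97M-V/def2-TZVP//B3LYP-D3(BJ)/def2-SVP in the gas phase of the fluoro member lies 2.1 kcal/mol above that of the methyl member. As for the size of that difference, the blind forecast of 1.5 kcal/mol for the gap by which the methyl member would lie below the other, both barriers taken in electronic energy above the separated molecules at ωB97M-V/def2-TZVP//B3LYP-D3(BJ)/def2-SVP in the gas phase, came out 0.6 kcal/mol too small, which counts as a hit.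

Next, go to the two transition states. A word on the quantities: the bond orders are of Wiberg's kind, in the IAO basis and the charges are IAO charges, at B3LYP-D3(BJ)/def2-SVP. Which of the two new bonds has come further? For the first diene, C4-C6 is further along than C2-C1 at the transition state of the methyl member; with fluorine on C8, C4-C6 is further along than C2-C1 at the transition state of the fluoro member. On the position along the path, the transition state is early in both members. The evenness of the bond changes comes out as a synchronicity of 0.66 at the transition state of the methyl member and a synchronicity of 0.71 at the transition state of the fluoro member. Many things you can pass over quickly: the two members are about the same in the mean share of their change in bond order that the two forming bonds have made, the charge on C4, the charge on C6 and the charge on C1, all at the transition state. The atom left to ask about is C2, the neighbour of C8. There the optimised structures differ: the charge on C2 at the transition state of the methyl member, -0.26 e, is more positive than that at the transition state of the fluoro member, -0.31 e. Where does each step end? At the products, the reaction energy in electronic energy between the separate, relaxed molecules of the two sides at ωB97M-V/def2-TZVP//B3LYP-D3(BJ)/def2-SVP in the gas phase for the fluoro member, -49.4 kcal/mol, is higher than that for the methyl member, -50.5 kcal/mol. Which charge on C2 goes with the lower barrier?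

In this pair the lower barrier in electronic energy above the separated molecules at ωB97M-V/def2-TZVP//B3LYP-D3(BJ)/def2-SVP in the gas phase goes with the less negative charge on C2 at the transition state.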